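The ring in which the bonds change has six atoms, and they can be picked out of the drawing: `c1coc(/[CH:3]=[CH:4]/[CH:7]=[CH2:1])c1.N#C[C:9](C#N)=[CH2:2]>>N#C[C:9]1(C#N)[CH2:1][CH:7]=[CH:4][C@H:3](c2ccco2)[CH2:2]1`. As drawn, from left to right, this step is a Diels-Alder reaction. Four of those atoms, C1, C7, C4 and C3, belong to the chain on the furan ring of `[CH2:1]=[CH:7]/[CH:4]=[CH:3]/c1ccco1`; C3 is the carbon bonded to that ring and C1 is the methylene end of the chain. The other two, C2 and C9, are the double bond of `[CH2:2]=[C:9](C#N)C#N`, with both cyano groups on C9 and C2 as the methylene end. Reading across the arrow, C1-C9 forms and C3-C2 forms. C1-C7 drops to a single bond, C4-C3 drops to a single bond, C9-C2 drops to a single bond, and C7-C4 rises to a double bond.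

A chemist planning this reaction asks for one number, the barrier. One saddle point can be quoted in several ways, all correct. How high is it? Counted from where? And how far does the figure move with the level of theory?

What follows is electronic energy at ωB97M-V/def2-TZVP on geometries from B3LYP-D3(BJ)/def2-SVP in the gas phase, with each barrier counted from the separated molecules, wherever nothing else is named. The calculation finds a barrier of 14.9 kcal/mol above the separated molecules, in electronic energy at ωB97M-V/def2-TZVP//B3LYP-D3(BJ)/def2-SVP in the gas phase.

That count begins with the two molecules apart. The two molecules also form a complex, and that minimum at the reactant end of the path is a starting point of its own. From that complex the same saddle point carries a barrier of 17.5 kcal/mol above the complex of the two partners, in electronic energy at ωB97M-V/def2-TZVP//B3LYP-D3(BJ)/def2-SVP in the gas phase. How far apart do the two zeros lie? Counted from the complex of the two partners the barrier in electronic energy at B3LYP-D3(BJ)/def2-SVP in the gas phase is 4.5 kcal/mol higher than counted from the separated molecules. The depth of the complex is no sharp number here: in a double-zeta basis close partners borrow each other's basis functions, and that lowers both the complex and the transition state by a few kcal/mol against the separated molecules.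

Next comes the level of theory. The geometries stay as they are, and the energy is worked out again with other methods. With the saddle point and the minima on both sides kept as optimised at B3LYP-D3(BJ)/def2-SVP, the barrier in electronic energy above the separated molecules in the gas phase comes to 10.4 kcal/mol at B3LYP-D3(BJ)/def2-SVP, 13.4 kcal/mol at B3LYP-D3(BJ)/def2-TZVP, 9.8 kcal/mol at PBE0-D3(BJ)/def2-TZVP and 14.9 kcal/mol at ωB97M-V/def2-TZVP. Each of these can be read against the level that supplied the geometries. With the same functional, from B3LYP-D3(BJ)/def2-SVP to B3LYP-D3(BJ)/def2-TZVP//B3LYP-D3(BJ)/def2-SVP the barrier, counted from the separated molecules, rises by 3.0 kcal/mol; both barriers are in electronic energy in the gas phase. Changing the functional as well, from B3LYP-D3(BJ)/def2-SVP to PBE0-D3(BJ)/def2-TZVP//B3LYP-D3(BJ)/def2-SVP the barrier, counted from the separated molecules, moves by 0.6 kcal/mol: the two values count as about the same; both barriers are in electronic energy in the gas phase.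

Where does the step lead? The product `N#C[C:9]1(C#N)[CH2:1][CH:7]=[CH:4][C@H:3](c2ccco2)[CH2:2]1` holds a six-membered ring with C7-C4 as its double bond, the furan ring on C3 and both cyano groups on C9. The step has a reaction energy that comes to -25.6 kcal/mol between the minima at the two ends of the path, in electronic energy at B3LYP-D3(BJ)/def2-SVP in the gas phase. The ring closure has a reaction energy that comes to -34.1 kcal/mol between the minima at the two ends of the path, in electronic energy at ωB97M-V/def2-TZVP//B3LYP-D3(BJ)/def2-SVP in the gas phase.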